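Let us start with what stands on the board: `C[N:8](N)[C:6](=[O:1])[CH:9]=[CH2:2]`. N8 carries a methyl group and an amino group, and it is bonded to the carbonyl carbon C6. C6 bears O1 and is joined to C9, and C9 is double-bonded to the terminal methylene carbon C2. On the right we draw `C[N:8](N)[CH2:2][CH:9]=[C:6]=[O:1]`. There N8 keeps its methyl and amino groups but sits on C2, and the chain from C9 through C6 to O1 has two double bonds in a row.

So we can read off the changes. N8-C2 forms. N8-C6 breaks. C9-C2 drops to a single bond, and C6-C9 rises to a double bond. The reacting atoms N8, C6, C9 and C2 form a ring of four atoms at the transition state.

What would one expect with nothing but these drawings? The forecaster reasoned that a nitrogen group shifting across three carbons through a four-membered arrangement would have a poor orbital match. It reasoned that the tie between N8 and the carbonyl group would have to be given up, and that the product should be less stable than the starting amide. The forecaster concluded that both factors should push the barrier high. The forecaster thought that the nitrogen would stay away from the terminal carbon until the closing part of the motion, so it expected a late transition state. It expected the old bond at nitrogen to stretch before the new one would begin to close. The forecaster pictured one continuous stage, and it expected no intermediate on the way.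

Now we walk the path, and we need our conventions. On energies, barriers are counted from the minimum at the reactant end of the path; unless something else is named they are given in electronic energy, in the gas phase, at B3LYP-D3(BJ)/def2-SVP. On bonding, by bond order is meant the Wiberg bond order in the IAO basis, by charge the IAO charge.

We look at the top of the profile, where both bonds at nitrogen are worth reading side by side: 48% into the stretch of the path in which the bonds change, the electronic energy at B3LYP-D3(BJ)/def2-SVP in the gas phase stands at 53.4 kcal/mol above the minimum at the reactant end of the path; N8-C2 is 1.96 Å long (bond order 0.53), N8-C6 is 1.56 Å long (0.81). Where is the saddle point on this stretch? The calculation places it plainly: the transition state lies at 48% of the stretch of the path in which the bonds change. On the position, the blind forecast that the transition state would be late does not hold: judged by how far the bond changes have come, the transition state is central.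

How high is the climb, then? The calculation gives a barrier of 53.4 kcal/mol in electronic energy above the minimum at the reactant end of the path at B3LYP-D3(BJ)/def2-SVP in the gas phase. A second treatment on the same geometry gives a barrier of 54.7 kcal/mol in electronic energy above the minimum at the reactant end of the path at ωB97M-V/def2-TZVP//B3LYP-D3(BJ)/def2-SVP in the gas phase. On the height, the blind forecast of 52.0 kcal/mol for the barrier in electronic energy above the minimum at the reactant end of the path at B3LYP-D3(BJ)/def2-SVP in the gas phase came out 1.4 kcal/mol too low, which counts as a hit.

Next we ask about the two bonds at nitrogen, each taken by itself. For the new bond, N8-C2 reaches half of its change at 48% of the stretch of the path in which the bonds change. For the old bond, N8-C6 reaches half of its change at 61% of that stretch. On the sequence, the blind forecast that N8-C6 would change before N8-C2 along the path has the numbers leaning against it: they put N8-C2 ahead, though not by enough on every measure for a firm call.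

What remains is the product end, where we look at how N8 now stands toward C2 and toward C6: 100% into the stretch of the path in which the bonds change, the electronic energy at B3LYP-D3(BJ)/def2-SVP in the gas phase stands at 28.1 kcal/mol above the minimum at the reactant end of the path; N8-C2 is 1.48 Å long (bond order 0.98), N8-C6 is 2.34 Å long (0.12).

And how many stages does the whole journey have? On the shape of the path, the blind forecast that the path would run in one stage does not hold: the path runs in two stages through a single transition state, with no minimum between them.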